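Groups first, reading them off `C[N-:5][N+:2]#[C:6]C(F)(F)F.N#C/[CH:7]=[CH:9]/C#N>>C[N:5]1[N:2]=[C:6](C(F)(F)F)[C@H:7](C#N)[C@H:9]1C#N`: a methyl group sits on N5, a trifluoromethyl group on C6, and C7 and C9 each carry one cyano group and one hydrogen. The step drawn here, read from left to right, is a 1,3-dipolar cycloaddition of a nitrile imine to an alkene.

The nitrile imine `C[N-:5][N+:2]#[C:6]C(F)(F)F` offers a chain of three reacting atoms: N5, N2 and C6. N5 carries the formal negative charge and N2 the formal positive charge. N2 has two neighbours, N5 and C6, and bears no group of its own. It is joined to N5 by a single line and to C6 by a triple one. C6 also has two neighbours, N2 and the carbon of the trifluoromethyl group.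

The alkene `N#C/[CH:7]=[CH:9]/C#N` offers two reacting atoms, C7 and C9, joined by a double bond, with the two cyano groups trans across it as drawn. Both alkene carbons carry the same pair of groups.

Two bonds form: C6-C7 joins the carbon end of the chain to the alkene, and N5-C9 joins its nitrogen end. C7-C9 drops to a single bond. C6-N2 is drawn triple on the left and double on the right. N5-N2 is drawn single on both sides. At the saddle point the reacting atoms form a ring of five atoms.

The product `C[N:5]1[N:2]=[C:6](C(F)(F)F)[C@H:7](C#N)[C@H:9]1C#N` is a five-membered ring with no formal charges drawn. Its new bonds leave N5 bearing the methyl group and C9, C6 bearing the trifluoromethyl group and C7, and each of C7 and C9 a stereocentre with its cyano group and hydrogen.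

Counted from the complex of the two partners: electronic energies, gas phase, geometries from B3LYP-D3(BJ)/def2-SVP throughout. The barriers here count from the complex to which the two molecules first bind: at B3LYP-D3(BJ)/def2-SVP it lies 7.8 kcal/mol below them, and from them the barrier would read -0.9 kcal/mol, a negative number. One caution: in a basis of this size each partner borrows the other's basis functions once the two are close, which lowers the complex and the transition state by a few kcal/mol against the separated molecules (basis-set superposition). +2.2 kcal/mol: by so much this step's barrier moves from B3LYP-D3(BJ)/def2-SVP, 6.9 kcal/mol, to ωB97M-V/def2-TZVP, 9.1 kcal/mol. The 285 steps of its class computed alike show +1.8 kcal/mol in the median for that change, eight of ten between +0.5 kcal/mol and +3.1 kcal/mol: this step lies inside that span. Add the class's median to a barrier at B3LYP-D3(BJ)/def2-SVP: in eight of ten or more of these steps the sum lay within 1.3 kcal/mol of the barrier at ωB97M-V/def2-TZVP; on a next step of the class allow for as much. For this step too the sum came within the allowance: 8.7 kcal/mol, 0.4 kcal/mol from its barrier at ωB97M-V/def2-TZVP; with nothing added the two barriers lie 2.2 kcal/mol apart; this step is one of the 285 steps counted.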